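`CC/[N:2]=[N+:5](\C)[N-:9]C(C)=O.Cl[C:4]#[CH:3]>>CC[N:2]1[N:5](C)[N:9](C(C)=O)[C:4](Cl)=[CH:3]1`

`CC(=O)[N-:9]/[N+:5](C)=[N:2]/C(F)(F)F.Cl[C:4]#[CH:3]>>CC(=O)[N:9]1[N:5](C)[N:2](C(F)(F)F)[CH:3]=[C:4]1Cl`

Read from left to right, both reactions drawn here are of one class: each is a 1,3-dipolar cycloaddition of an azimine to an alkyne.

The single change between the two structures is the group on N2: an ethyl group in the ethyl member, a trifluoromethyl group in the trifluoromethyl member. Everything else in the drawings is common to both. The azimine is a chain of three nitrogens, N2, N5 and N9. N2 is joined to N5 by a double bond and carries the varied group; N5 bears a methyl group and a formal positive charge; N9 bears an acetyl group and a formal negative charge. The partner is chloroethyne, whose triple bond joins C3, bearing hydrogen, to C4, bearing chlorine. In both reactions two new bonds form, N2-C3 and N9-C4, and no bond breaks as drawn. N2-N5 drops to a single bond and C3-C4 drops to a double bond. The varied group sits directly on N2, an atom that gains a bond. Each product is a five-membered ring of N2, N5, N9, C4 and C3 with the formal charges gone; it keeps the methyl group on N5, the acetyl group on N9, the chlorine on C4 and the varied group on N2.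

Both members' barriers are counted from the separated molecules; no lower barrier is named where the two lie within 1.0 kcal/mol; the kind of energy and the medium stay the same throughout: electronic energy, in the gas phase; the energies at both levels rest on the geometries optimised at B3LYP-D3(BJ)/def2-SVP.

At B3LYP/def2-SVP the barrier is 16.2 kcal/mol for the ethyl member and 18.0 kcal/mol for the trifluoromethyl member, a gap of 1.8 kcal/mol with the ethyl member as the lower.

For the ethyl member the barrier at B3LYP-D3(BJ)/def2-SVP is 7.2 kcal/mol, for the trifluoromethyl member it is 9.9 kcal/mol, a gap of 2.7 kcal/mol with the ethyl member as the lower.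

With the change of level the ethyl member's barrier moves by -9.0 kcal/mol and the trifluoromethyl member's by -8.1 kcal/mol; the gap, the trifluoromethyl member's barrier less the ethyl member's, goes from +1.8 kcal/mol to +2.7 kcal/mol: a move of 0.9 kcal/mol.

Taking the counted pairs of the class together, 354 pairs of 297 reactions, the sizes of the moves have these medians: 8.6 kcal/mol for a barrier, 0.4 kcal/mol for a gap; for eight of ten gaps the move is 0.8 kcal/mol or less; of the 214 pairs with a called gap at B3LYP/def2-SVP the order is the same at B3LYP-D3(BJ)/def2-SVP for 196, the other way round for 2 and too close to call for 16; the class's count takes in this pair too.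

As for a further pair of this class, the gap at B3LYP/def2-SVP carries over to B3LYP-D3(BJ)/def2-SVP as it is, within 0.8 kcal/mol in eight cases of ten; a single barrier is another matter: its median move, 8.6 kcal/mol, is at least twice the gap's, 0.4 kcal/mol; none of these numbers says how accurate either level is.

The gap of this pair moves by 0.9 kcal/mol, which lies beyond the 0.8 kcal/mol that covers eight cases of ten; the ethyl member has the lower barrier at B3LYP/def2-SVP and at B3LYP-D3(BJ)/def2-SVP alike: the order holds.

How often such an estimate holds was counted on some computed cases of the class; for further cases it may hold less often.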